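`CC[B:3](CC)[CH2:4]/[CH:8]=[CH:7]/Cl`

A: Two ethyl groups sit on boron B3, and B3 is bonded to the methylene carbon C4. C4 is joined to C8, C8 is double-bonded to C7, and C7 carries the chlorine. The step as drawn is `CC[B:3](CC)[CH2:4]/[CH:8]=[CH:7]/Cl>>CC[B:3](CC)[C@H:7](Cl)[CH:8]=[CH2:4]`.

B: Which bonds change?

A: B3-C7 forms and B3-C4 breaks. C4-C8 rises to a double bond and C8-C7 drops to a single bond.

A: As drawn, from left to right, this step is a 1,3-borotropic shift of an allylboron compound.

B: What would one expect from the structures alone?

A: The forecaster reasoned that the chlorine on C7 would give up its conjugation with the double bond. It expected the product to lie somewhat above the reactant. The forecaster concluded that this would push the transition state past the midpoint and make it late.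

B: And the two bonds to boron?

A: The forecaster reasoned that B3-C4 would loosen considerably before B3-C7 was well formed. It judged that the breaking bond would therefore change earlier along the path.

B: How high should the barrier be?

A: The forecaster argued that boron would have to reach an electron-poorer carbon at C7. It reasoned that the system would also pay for the lost conjugation of the chlorine. It expected a barrier higher than for a plain shift of this kind.

B: One transition state, or an intermediate on the way?

A: The forecaster expected no intermediate. It pictured both bond changes passing through one transition state in a single continuous stage.

B: Then to the calculation. What are the conventions?

A: Barriers are counted from the minimum at the reactant end of the path; unless something else is named they are given in electronic energy, in the gas phase, at B3LYP-D3(BJ)/def2-SVP. Charges are IAO charges and bond orders are Wiberg bond orders in the IAO basis. In the computed path, watch B3-C7 and B3-C4: at 1% of the stretch of the path in which the bonds change the electronic energy at B3LYP-D3(BJ)/def2-SVP in the gas phase is 3.1 kcal/mol above the minimum at the reactant end of the path, with B3-C7 at 2.67 Å (bond order 0.11), B3-C4 at 1.59 Å (0.94).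

B: Where does the transition state lie?

A: The transition state comes at 64% of the stretch of the path in which the bonds change.

B: How do B3-C7 and B3-C4 stand at that point?

A: At 64% of the stretch of the path in which the bonds change the electronic energy at B3LYP-D3(BJ)/def2-SVP in the gas phase is 14.2 kcal/mol above the minimum at the reactant end of the path, with B3-C7 at 1.76 Å (bond order 0.64), B3-C4 at 1.87 Å (0.54). At the transition state, B3-C4 is less advanced than B3-C7. The blind forecast that the transition state would be late does not hold: judged by how far the bond changes have come at the transition state, 56% on average (under 40% early, over 60% late), the transition state is central; the per cent of the stretch says where it lies on the way, which is another measure. Concerning the sequence, the blind forecast that B3-C4 would change before B3-C7 along the path has the numbers leaning against it: they put B3-C7 ahead, though not by enough on every measure for a firm call. As for the shape of the profile, the forecast that the path would run in one stage holds: along the path the bonds change in one stage.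

B: How high is the barrier?

A: The calculation gives a barrier in electronic energy above the minimum at the reactant end of the path at ωB97M-V/def2-TZVP//B3LYP-D3(BJ)/def2-SVP in the gas phase that comes to 12.0 kcal/mol. The path itself carries a barrier in electronic energy above the minimum at the reactant end of the path at B3LYP-D3(BJ)/def2-SVP in the gas phase that comes to 14.2 kcal/mol. The blind forecast of 18.0 kcal/mol for the barrier in electronic energy above the minimum at the reactant end of the path at B3LYP-D3(BJ)/def2-SVP in the gas phase came out 3.8 kcal/mol too high.

B: What do B3-C7 and B3-C4 show at the far side of the stretch?

A: At 98% of the stretch of the path in which the bonds change the electronic energy at B3LYP-D3(BJ)/def2-SVP in the gas phase is 4.9 kcal/mol above the minimum at the reactant end of the path, with B3-C7 at 1.59 Å (bond order 0.92), B3-C4 at 2.66 Å (0.11). The point at 98% of that stretch is not the path's end: its energy stands 4.8 kcal/mol above the minimum at the product end of the path. The calculation finds a 0.1 kcal/mol reaction energy in electronic energy between the minima at the two ends of the path at B3LYP-D3(BJ)/def2-SVP in the gas phase.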